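I read the drawing first: `C[C@@H:2]1[CH:9]=[C:5](Oc2ccccc2)[CH2:4][C:6](=O)[O:3]1>>C/[CH:2]=[CH:9]/[C:5](Oc1ccccc1)=[CH2:4].O=[C:6]=[O:3]`. C2 carries a methyl group and is bonded to the ring oxygen O3. C5 carries the phenoxy group and is double-bonded to C9. C4 is a methylene group between C5 and the carbonyl carbon C6. The ring in the reactant has six atoms.

I read the change next. Two bonds break: C4-C6 and C2-O3. C6 and O3 leave in carbon dioxide, and C2, C9, C5 and C4 stay as the diene. C4-C5 rises to a double bond, C9-C2 rises to a double bond, C6-O3 rises to a double bond, and C5-C9 drops to a single bond.

The step drawn here, read from left to right, is a retro-hetero-Diels-Alder loss of carbon dioxide from a 3,6-dihydro-2-pyranone to a diene.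

The forecaster reasoned that the ring would allow a cyclic shift of electrons and that the path would run in one stage. It reasoned that stretching C2-O3 would spread cationic character from C2 over C9 to the phenoxy group on C5. It reasoned that breaking C4-C6 would put negative charge on an unsubstituted carbon. It concluded that C2-O3 would change before C4-C6. It argued that two strong sigma bonds would weaken before the new pi bonds formed. It expected the phenoxy and methyl groups to lower the barrier. The forecaster concluded that the transition state would be central, since the step should be mildly endothermic.

Now I walk the path from the reactant end. For the numbers, energies are given in electronic energy at B3LYP-D3(BJ)/def2-SVP in the gas phase, unless something else is named, and a barrier is counted from the minimum at the reactant end of the path. For the bonds, the bond orders are of Wiberg's kind, in the IAO basis.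

How many stages does the path have? The blind forecast that the path would run in one stage holds: along the path the bonds change in one stage.

Which bond moves first, C2-O3 or C4-C6? The forecast that C2-O3 would change before C4-C6 along the path holds: along the path C2-O3 changes before C4-C6.

Where does each bond reach its midpoint? C2-O3 reaches half of its change at 32% of the stretch of the path in which the bonds change, and C4-C6 reaches half of its change at 68% of that stretch.

Where does the transition state lie? The blind forecast that the transition state would be central holds: judged by how far the bond changes have come at the transition state, 47% on average (under 40% early, over 60% late), the transition state is central; the per cent of the stretch says where it lies on the way, which is another measure.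

The bonds to watch are C4-C6 and C2-O3: at 46% of the stretch of the path in which the bonds change the electronic energy at B3LYP-D3(BJ)/def2-SVP in the gas phase is 26.8 kcal/mol above the minimum at the reactant end of the path, with C4-C6 at 1.66 Å (bond order 0.75), C2-O3 at 2.20 Å (0.26). At the transition state, C4-C6 is less advanced than C2-O3.

How high is the climb? The calculation gives a 32.3 kcal/mol barrier in electronic energy above the minimum at the reactant end of the path at ωB97M-V/def2-TZVP//B3LYP-D3(BJ)/def2-SVP in the gas phase. The path itself carries a 26.8 kcal/mol barrier in electronic energy above the minimum at the reactant end of the path at B3LYP-D3(BJ)/def2-SVP in the gas phase. The blind forecast of 36.0 kcal/mol for the barrier in electronic energy above the minimum at the reactant end of the path at B3LYP-D3(BJ)/def2-SVP in the gas phase came out 9.2 kcal/mol too high.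

Then I return to C4-C6 and C2-O3: at 96% of the stretch of the path in which the bonds change the electronic energy at B3LYP-D3(BJ)/def2-SVP in the gas phase is 12.5 kcal/mol above the minimum at the reactant end of the path, with C4-C6 at 2.37 Å (bond order 0.11), C2-O3 at 2.59 Å (0.02). At 96% of that stretch the path is not yet at its end: the energy there lies 13.9 kcal/mol above the minimum at the product end of the path. The step as a whole has a reaction energy in electronic energy between the minima at the two ends of the path at B3LYP-D3(BJ)/def2-SVP in the gas phase that comes to -1.4 kcal/mol.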